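`CC[C:9]#[N+:4][N-:1]C.FC(F)(F)[C:6]#[N:7]`

An ethyl group sits on C9 and a methyl group on N1 of `CC[C:9]#[N+:4][N-:1]C`, a nitrile imine. Between them stands N4, which carries the formal plus charge, while N1 carries the formal minus charge. C9 is triple-bonded to N4, and N1 is singly bonded to N4. The other molecule, `FC(F)(F)[C:6]#[N:7]`, is trifluoroacetonitrile: a trifluoromethyl group sits on C6, and C6 is triple-bonded to N7, a terminal nitrogen with no further substituent. The two molecules join across the three-atom chain C9, N4, N1: C9-N7 forms at the carbon end of that chain, and N1-C6 forms at its nitrogen end. No bond breaks; C9-N4 and N7-C6, each triple as drawn in its reactant, become bonds of a ring. The product, `CC[c:9]1[n:4][n:1](C)[c:6](C(F)(F)F)[n:7]1`, is a triazole whose five-membered ring is new, with three nitrogens and two carbons. In it the formal charges of N4 and N1 are gone.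

A card (the numbers of one class's reactions, counted together) of this reaction's class rests on 55 reactions that we have computed ourselves; each is, as drawn, a 1,3-dipolar cycloaddition of a nitrile imine to a nitrile; without exception they pair a nitrile imine with a nitrile whose cyano group stands on a saturated carbon or an aromatic ring, a cyanoformate ester, a carbamoyl cyanide, a sulfonyl cyanide, or an N,N-disubstituted cyanamide. The setting: electronic energy, ωB97M-V/def2-TZVP//B3LYP-D3(BJ)/def2-SVP, the gas phase; a barrier is measured from the separated molecules. 5.7 kcal/mol is the card's median barrier, and 2.1 kcal/mol to 8.5 kcal/mol holds eight of ten of its barriers. Tried on its own members, each left out in turn, the median of the others misses the calculated barrier by 2.3 kcal/mol on the mean; 47% of these estimates lie within two kcal/mol. The card's estimate for this reaction, made without it, comes to 5.8 kcal/mol. This reaction's barrier from the calculation itself is -1.6 kcal/mol. Counted from the separated molecules this barrier is negative: the two first bind to a complex, and the saddle point still lies below where they started. Held against the range that eight in ten of the card's barriers fill, this barrier lies under its lower end. The estimate is 7.4 kcal/mol too high; this miss is larger than the card's mean error, 2.3 kcal/mol. At the saddle point, eight of ten of the card's reactions show C9-N7 at 1.96 Å to 2.38 Å; estimate 2.11 Å, calculation 2.40 Å; eight of ten of the card's reactions show N1-C6 at 2.14 Å to 2.70 Å; estimate 2.34 Å, calculation 2.15 Å. The estimate has the two forming bonds the wrong way round: it makes N1-C6 the longer, the calculation C9-N7.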